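Which bonds form and which are lost in `C1C[C:7]([CH:6]=[CH2:8])=[CH:2]C1.COC[CH:1]=[S:3]>>COC[C@@H:1]1[C@H:2]2CCC[C:7]2=[CH:6][CH2:8][S:3]1`, and what does the step amount to? The ring in which the bonds change has six atoms, taken in the order C1, C2, C7, C6, C8, S3: four come from the diene and two from the other molecule. The step drawn here, read from left to right, is a hetero-Diels-Alder reaction of a diene with a thiocarbonyl compound. The diene is a cyclopentene with a vinyl group at C7: C2 and C7 are the double bond of the five-membered ring, and C6 and C8 are the double bond of the vinyl group. The other molecule is a thioaldehyde, with C1 doubly bonded to S3. The product is a single molecule of two fused rings, a six-membered ring containing sulfur and the five-membered carbocycle, which share C2 and C7. Two bonds are new on the product side: C2-C1 joins a ring carbon of the diene to the thioaldehyde carbon, and C8-S3 joins the methylene end of the vinyl group to sulfur. C2-C7, C6-C8 and C1-S3 each drop to a single bond, and C7-C6 rises to a double bond. At the reacting atoms, C1 carries one hydrogen and the methoxymethyl group, C2 is a ring carbon with one hydrogen, and C8 is a methylene with no substituent. C1 and C2 are stereocentres in the product as drawn. The transition state is exo, with methoxymethyl as the reference group. Each reaction energy is the difference between the separate, relaxed molecules of the two sides: what the product side has, less what the reactant side has; the class is one in which two molecules become one; the level is B3LYP-D3(BJ)/def2-SVP in the gas phase, for geometries and harmonic frequencies too. This step's reaction energy is -42.3 kcal/mol in electronic energy and -37.9 kcal/mol with zero-point energy: a correction of +4.4 kcal/mol. Zero-point energy is what vibrations hold even at absolute zero, and the correction is its change from the reactant side to the product side; two molecules end as one, so free motion has turned into further vibrations, and the product side holds more zero-point energy. Over all 30,156 computed steps in which two molecules become one, whatever their class, none larger than 28 non-hydrogen atoms, the median correction is +4.5 kcal/mol, four in five from +3.4 kcal/mol to +5.6 kcal/mol; where no class is known, the rule by the count of molecules serves: add 4.5 kcal/mol to the electronic reaction energy and keep a margin of 1.1 kcal/mol. That margin comes from the classes counted, most of them cycloadditions, and holds less often outside them. In this class by itself 160 steps are counted: a median correction of +3.9 kcal/mol, with four in five from +3.1 kcal/mol to +4.7 kcal/mol; this step lies inside that range. To estimate the reaction energy with zero-point energy of a further step of this class, add 3.9 kcal/mol to its electronic reaction energy and allow a margin of 0.8 kcal/mol, that range's farthest reach from its median, which covers at least four in five of the counted steps; the two margins come from how far the corrections scatter; the error of the level itself is in neither. The rule by the count of molecules, worked on this step, gives -37.8 kcal/mol where the calculation has -37.9 kcal/mol: 0.1 kcal/mol apart, inside that rule's margin of 1.1 kcal/mol. The class's rule on this step: -42.3 kcal/mol plus 3.9 kcal/mol gives -38.4 kcal/mol, which lies 0.5 kcal/mol from the computed -37.9 kcal/mol, inside the class's margin of 0.8 kcal/mol; here the rule by the count of molecules comes nearer.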